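`C[Si](C)(C)[C:2]#[N+:9][O-:3].C[C:7]1=[CH:6]C1`

Two bonds have to be made: C2-C6 forms and O3-C7 forms. None is broken outright. The partners are `C[Si](C)(C)[C:2]#[N+:9][O-:3]`, in which C2 carries the trimethylsilyl group and is joined through N9 to O3, and `C[C:7]1=[CH:6]C1`, a ring of three carbons in which C7 bears a methyl group and C6 a hydrogen.

What happens to the bonds already there? C2-N9 drops to a double bond, and C6-C7 drops to a single bond. The outcome is `C[Si](C)(C)[C:2]1=[N:9][O:3][C@@:7]2(C)C[C@@H:6]12`, with the three-membered carbon ring still in place and joined along C6-C7 to the new ring.

What shape does the passage take? At the saddle point the reacting atoms C2, N9, O3, C7 and C6 form a ring of five atoms. The saddle point and the minima on both sides were optimised at B3LYP-D3(BJ)/def2-SVP; every other level named below is a single point on those structures.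

How high is the barrier, and how does the answer depend on the level that is asked? A convention is needed before any energy: unless something else is named, an energy here is an electronic energy at B3LYP-D3(BJ)/def2-SVP in the gas phase, and a barrier is counted from the separated molecules. The geometry's own level yields a barrier of 10.3 kcal/mol in electronic energy above the separated molecules at B3LYP-D3(BJ)/def2-SVP in the gas phase.

What do the other levels say of the same passage? Next stands a barrier of 16.9 kcal/mol in electronic energy above the separated molecules at B3LYP/6-31G(d)//B3LYP-D3(BJ)/def2-SVP in the gas phase. Then comes a barrier of 10.6 kcal/mol in electronic energy above the separated molecules at PBE0-D3(BJ)/def2-SVP//B3LYP-D3(BJ)/def2-SVP in the gas phase. With the other basis set the calculation finds a barrier of 12.8 kcal/mol in electronic energy above the separated molecules at PBE0-D3(BJ)/def2-TZVP//B3LYP-D3(BJ)/def2-SVP in the gas phase. A further single point has a barrier of 17.3 kcal/mol in electronic energy above the separated molecules at M06-2X/def2-TZVP//B3LYP-D3(BJ)/def2-SVP in the gas phase. The remaining one has a barrier of 15.0 kcal/mol in electronic energy above the separated molecules at ωB97X-D/6-311+G(d,p)//B3LYP-D3(BJ)/def2-SVP in the gas phase.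

Where does the product lie against the two separate partners? The optimisation level has a reaction energy in electronic energy between the separate, relaxed molecules of the two sides at B3LYP-D3(BJ)/def2-SVP in the gas phase that comes to -53.6 kcal/mol. Beside it stands a reaction energy in electronic energy between the separate, relaxed molecules of the two sides at B3LYP/6-31G(d)//B3LYP-D3(BJ)/def2-SVP in the gas phase that comes to -49.8 kcal/mol. The next two levels yield a reaction energy in electronic energy between the separate, relaxed molecules of the two sides at PBE0-D3(BJ)/def2-SVP//B3LYP-D3(BJ)/def2-SVP in the gas phase that comes to -60.3 kcal/mol and a reaction energy in electronic energy between the separate, relaxed molecules of the two sides at PBE0-D3(BJ)/def2-TZVP//B3LYP-D3(BJ)/def2-SVP in the gas phase that comes to -57.4 kcal/mol. The two levels still open yield a reaction energy in electronic energy between the separate, relaxed molecules of the two sides at M06-2X/def2-TZVP//B3LYP-D3(BJ)/def2-SVP in the gas phase that comes to -54.4 kcal/mol and a reaction energy in electronic energy between the separate, relaxed molecules of the two sides at ωB97X-D/6-311+G(d,p)//B3LYP-D3(BJ)/def2-SVP in the gas phase that comes to -57.6 kcal/mol.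

How does each barrier stand against that of the geometry's own level? Going from B3LYP-D3(BJ)/def2-SVP to B3LYP/6-31G(d)//B3LYP-D3(BJ)/def2-SVP, in electronic energy in the gas phase, raises the barrier, counted from the separated molecules, by 6.6 kcal/mol. Going from B3LYP-D3(BJ)/def2-SVP to PBE0-D3(BJ)/def2-SVP//B3LYP-D3(BJ)/def2-SVP, in electronic energy in the gas phase, moves the barrier, counted from the separated molecules, by 0.2 kcal/mol, which counts as about the same. Going from B3LYP-D3(BJ)/def2-SVP to PBE0-D3(BJ)/def2-TZVP//B3LYP-D3(BJ)/def2-SVP, in electronic energy in the gas phase, raises the barrier, counted from the separated molecules, by 2.4 kcal/mol. Going from B3LYP-D3(BJ)/def2-SVP to M06-2X/def2-TZVP//B3LYP-D3(BJ)/def2-SVP, in electronic energy in the gas phase, raises the barrier, counted from the separated molecules, by 7.0 kcal/mol. Going from B3LYP-D3(BJ)/def2-SVP to ωB97X-D/6-311+G(d,p)//B3LYP-D3(BJ)/def2-SVP, in electronic energy in the gas phase, raises the barrier, counted from the separated molecules, by 4.6 kcal/mol.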